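`C[c:1]1[n:9][cH:8][cH:6][n:4][n:3]1.CN(C)[CH:7]=[CH2:11]`

A methyl group sits on C1 and a dimethylamino group on C7, the two reacting atoms that carry a substituent other than hydrogen, in `C[c:1]1[n:9][cH:8][cH:6][n:4][n:3]1.CN(C)[CH:7]=[CH2:11]>>CN(C)[C@H:7]1[C@:1]2(C)[N:9]=[CH:8][C@@H:6]([N:4]=[N:3]2)[CH2:11]1`. As drawn, from left to right, this step is a Diels-Alder reaction of an azine with an alkene.

The azine, `C[c:1]1[n:9][cH:8][cH:6][n:4][n:3]1`, is a six-membered ring of three nitrogen and three carbon atoms. Read from the methyl-bearing carbon, the ring runs C1, N9, C8, C6, N4, N3 and back to C1, so C1 stands between two nitrogens, and N3 and N4 are directly bonded to each other. C8 and C6 each carry one hydrogen. The two reacting atoms of the ring, C1 and C6, stand opposite one another across it, with N3 and N4 on one side and N9 and C8 on the other. The alkene, `[CH2:11]=[CH:7]N(C)C`, has two carbons: C7, which bears one hydrogen and the nitrogen of the dimethylamino group, and C11, a methylene end.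

Two bonds form, C1-C7 and C6-C11. The drawn pairing joins the methyl-bearing ring carbon to the amino-bearing alkene carbon, and C6 to the methylene end. Within the former ring, N3-N4 rises to a double bond and N9-C8 rises to a double bond, while C1-N3, C1-N9, N4-C6 and C8-C6 each drop to a single bond. C7-C11 drops to a single bond. The product, `CN(C)[C@@H:7]1[CH2:11][C@H:6]2[CH:8]=[N:9][C@:1]1(C)[N:3]=[N:4]2`, is bicyclic: C1, which keeps its methyl group, and C6, which keeps its hydrogen, are bridgeheads joined by three two-atom bridges, namely N3-N4, N9-C8 and C7-C11.

The geometries come from B3LYP-D3(BJ)/def2-SVP; the barriers, electronic energies in the gas phase, count from the separated molecules. This step's barrier reads 24.5 kcal/mol at B3LYP/def2-SVP and 13.8 kcal/mol at B3LYP-D3(BJ)/def2-SVP, a move by -10.7 kcal/mol. Its class, 221 steps computed alike, has a median of -10.9 kcal/mol for that change, with eight of ten from -12.2 kcal/mol to -9.5 kcal/mol: this step lies inside that span. A next step of this class computed alike: its barrier at B3LYP/def2-SVP plus the class's median, give or take 1.4 kcal/mol, is what to expect at B3LYP-D3(BJ)/def2-SVP: it held in eight of ten or more of these steps. This step's own sum, 13.6 kcal/mol, misses its barrier at B3LYP-D3(BJ)/def2-SVP by 0.2 kcal/mol: within the allowance.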